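The step as drawn: `[CoH:3]<-1(<-[C-:1]#[O+])(<-[C-]#[O+])(<-[C-]#[O+])<-[CH:5](=[CH2:4]1)CN(CC=C)c1nc(N)[n+](c(n1)N)OS([O-])(=O)=O>>[Co:3](<-[C-:1]#[O+])(<-[C-]#[O+])(<-[C-]#[O+])[C@H:5](CN(c1nc([n+](c(n1)N)OS(=O)(=O)[O-])N)CC=C)[CH3:4]`. Begin at the far end of the drawing, at the sulfate group. Its oxygen joins a positively charged nitrogen of the triazine ring, and the ring carbons on each side of that nitrogen bear amino groups. The remaining ring carbon carries a tertiary amine nitrogen. That amine nitrogen holds an allyl group, which stays untouched from start to end, and a methylene that leads on to C5. C5 is double-bonded to C4, the terminal methylene, and Co3 holds this alkene side-on. H3 sits directly on Co3, and the walk ends at the metal. The ligands on Co3 at the start include three carbon monoxide ligands. In the end drawing C5 stays on Co3 as a stereocentre.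

In kind, the step is an insertion of an alkene into a cobalt-hydrogen bond that gives the branched alkyl. C4-H3 forms, and Co3-H3 and Co3-C4 pass into an agostic contact. The energies and structures rest on a neural network potential, OrbMol v2; OrbMol v2 approximates ωB97M-V/def2-TZVPD; a small network taught at this level on like steps corrected both geometries and energies.

The drawing leaves several matters open. How does the alkene lie against the bond from Co3 to H3? The alkene starts turned across the bond from Co3 to H3 and must line up on the way. What stands across the metal from H3? At the start C1 stands opposite H3 on Co3. Which spin state was used? All three points were computed with paired spins, as a singlet. How many ligand arrangements stand behind the numbers? One arrangement of the ligands was computed. Does the metal let go of H3 and C4 at the finish? The drawing leaves it out, but at the end H3 and C4 are still held by Co3, an agostic contact.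

Now the shape, point by point. Take the new link first. C4-H3 is 1.70 Å at the top and 1.16 Å at the finish. Next come the links to the metal. Co3-H3 is 1.47 Å at the outset, 1.49 Å at the top and 1.75 Å at the finish. Co3-C4 moves from 2.08 Å through 2.13 Å at the top to 2.21 Å. Co3-C5 is 2.09 Å at the top and 1.96 Å at the finish. The alkene and the carbonyl follow. At the outset C5-C4 is 1.39 Å, at the top 1.39 Å, at the finish 1.50 Å. At the outset Co3-C1 is 1.84 Å, at the top 1.78 Å, at the finish 1.78 Å. Two angles complete the picture. The angle C5-Co3-H3 measures 90° at the top, and the angle Co3-H3-C4 is 84° at the top.

Barriers count from the first minimum, in gas-phase electronic energy. The step faces an 8.0 kcal/mol barrier. The barrier belongs to a single initial conformer. The step ends 1.8 kcal/mol below its start, and the step carries a return barrier of 9.8 kcal/mol. The electronic energies hold no zero-point energy, while a hydrogen moves in this step. The earlier and later steps of the cycle were not computed. The drawing fixed which carbon ends on cobalt, and the calculation did not choose it.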